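`CC(=O)c1ccc([C@H:9]([O:7][CH:4]=[CH2:1])[CH:8]=[CH2:3])cc1`

The bonds to watch are C1-C3 and O7-C9, and we write the whole step on the board: `CC(=O)c1ccc([C@H:9]([O:7][CH:4]=[CH2:1])[CH:8]=[CH2:3])cc1>>CC(=O)c1ccc(/[CH:9]=[CH:8]\[CH2:3][CH2:1][CH:4]=[O:7])cc1`. Reading the labels across the arrow, C1-C3 forms and O7-C9 breaks. C4-O7 rises to a double bond, which gives the aldehyde at the end of the chain. C9-C8 rises to a double bond as well. C1-C4 drops to a single bond, and C8-C3 drops to a single bond. C9 also carries the benzene ring with its acetyl group, and that ring comes through the step attached to the new alkene.

The step drawn here, read from left to right, is a Claisen-type [3,3]-sigmatropic rearrangement of an allyl vinyl or allyl aryl ether, sulfide or amine.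

At the saddle point the reacting atoms form a ring of six atoms, in a boat. We have three questions to settle at this board. How high is the climb to that saddle point? From which minimum do we count it? And what do other levels give on the same geometries?

Before we write any energy, we agree on the convention: the setting, unless another is named: electronic energy, ωB97M-V/def2-TZVP//B3LYP-D3(BJ)/def2-SVP, the gas phase, with a barrier measured from the reactant at its lowest located minimum. Counted that way, the calculation gives a barrier of 36.6 kcal/mol at ωB97M-V/def2-TZVP//B3LYP-D3(BJ)/def2-SVP in the gas phase, in electronic energy, above the reactant at its lowest located minimum.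

Now the starting point of the count. The reactant end of the path has a minimum of its own, a starting point in its own right. From that starting point the same saddle point has a barrier of 32.1 kcal/mol at ωB97M-V/def2-TZVP//B3LYP-D3(BJ)/def2-SVP in the gas phase, in electronic energy, above the minimum at the reactant end of the path.

Next we turn to the level of theory, on the same geometries. In the calculation, with the saddle point and the minima on both sides kept as optimised at B3LYP-D3(BJ)/def2-SVP, the barrier in electronic energy above the reactant at its lowest located minimum in the gas phase comes to 29.2 kcal/mol at B3LYP-D3(BJ)/def2-SVP, 37.4 kcal/mol at M06-2X/6-31G(d), 37.4 kcal/mol at ωB97X-D/def2-SVP and 36.6 kcal/mol at ωB97M-V/def2-TZVP. Two of these levels also get a direct comparison with the level of the geometry. With B3LYP-D3(BJ)/def2-SVP as the reference, M06-2X/6-31G(d)//B3LYP-D3(BJ)/def2-SVP gives a barrier, counted from the reactant at its lowest located minimum, that is 8.2 kcal/mol higher, in electronic energy in the gas phase. With B3LYP-D3(BJ)/def2-SVP as the reference, ωB97X-D/def2-SVP//B3LYP-D3(BJ)/def2-SVP gives a barrier, counted from the reactant at its lowest located minimum, that is 8.2 kcal/mol higher, in electronic energy in the gas phase.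

Where does the step lead? The step has a reaction energy of -20.2 kcal/mol at ωB97M-V/def2-TZVP//B3LYP-D3(BJ)/def2-SVP in the gas phase, in electronic energy, between the minima at the two ends of the path. It also has a reaction energy of -20.9 kcal/mol at B3LYP-D3(BJ)/def2-SVP in the gas phase, in electronic energy, between the minima at the two ends of the path.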